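`[Au+:5]<-1(<-[P:2](C(C)(C)C)(C)C(C)(C)C)<-[C:4](#[C:1]1C)c1c([NH2:3])ccc(CNc2c(ncc(C#N)n2)C(N)=O)c1>>[Au:5](<-[P:2](C(C)(C)C)(C)C(C)(C)C)[C:4]1c2cc(CNc3c(C(=O)N)ncc(C#N)n3)ccc2[NH2+:3][C:1]=1C`

Start at the cyano group on the pyrazine ring. Walk round to the carboxamide group, then on to the neighbouring ring carbon, which bears a nitrogen with its hydrogen. That nitrogen leads through a methylene carbon to a benzene ring. Para to the methylene sits the amino group of N3, and on the adjacent ring carbon stands the alkyne, with C4 on the ring and a methyl group on C1. Here you reach the metal: Au5 rests on C4 and C1 together. What else does it carry? At the start Au5 carries di-tert-butylmethylphosphine. The neural network potential OrbMol v2 provided both energies and geometries. The system is a singly charged cation, treated without a counterion. The step is the attack of an ortho heteroatom on an aryl alkyne bound to gold. Which atoms move? As drawn, C1-N3 forms while Au5-C1 breaks. After the step you find an indole ring, with the positive charge on N3 and Au5 on C4.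

What does the drawing leave open? First, how far has the new bond come at the transition state? C1-N3 passes from 2.29 Å at the saddle point to 1.52 Å after the step. And how does the metal part from C1? Au5-C1 runs from 2.29 Å before the step to 2.75 Å in the transition structure and to 3.07 Å after the step. Au5-C4 is 2.29 Å before the step, 2.11 Å at the transition state and 2.07 Å after the step. The angle Au5-C4-C1 runs from 74° through 107° at the transition state to 128°. What of the alkyne itself? Before the step C4-C1 is 1.23 Å, at the saddle point 1.26 Å, after the step 1.33 Å. Does the phosphorus move? Au5-P2 is 2.31 Å before the step, 2.31 Å at the saddle and 2.32 Å after the step. At the transition state the angle P2-Au5-C4 is 175°, after the step 178°.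

Last, what does the step cost? OrbMol v2 imitates ωB97M-V/def2-TZVPD; a small network trained at that level on like steps corrected the electronic energies. Zero-point energy is left out of the electronic energies. The scale is gas-phase electronic energy, from the starting minimum, where nothing else is named. The step has to pass a 14.0 kcal/mol barrier in electronic energy. The barrier is that of a single starting conformer. The end lies 5.5 kcal/mol below the start in electronic energy. The thermal terms stem from the potential without the correction. You then meet a free energy barrier of 14.4 kcal/mol at 298 K and one atmosphere (Grimme's treatment of low modes). The free energy of the step at 298 K comes to -1.1 kcal/mol. The earlier and later steps of the cycle were not computed.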